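Start with what is drawn. The diazo compound `[N-:9]=[N+:7]=[CH:6]c1ccc(Cl)cc1` carries at C6 one hydrogen and a para-chlorophenyl ring, and C6 is joined through N7 to the terminal nitrogen N9. The alkyne `N#C[C:3]#[C:2]C#N` has a cyano group on each of its two central carbons, C3 and C2. In the product `N#C[C:2]1=[C:3](C#N)[C@@H:6](c2ccc(Cl)cc2)[N:7]=[N:9]1` these five atoms make up one ring. C6-C3 forms and N9-C2 forms, C3-C2 drops to a double bond, and C6-N7 drops to a single bond. The whole change reads `Clc1ccc([CH:6]=[N+:7]=[N-:9])cc1.N#C[C:3]#[C:2]C#N>>N#C[C:3]1=[C:2](C#N)[N:9]=[N:7][C@@H:6]1c1ccc(Cl)cc1`.

The forecaster reasoned that the diazo carbon would act as the nucleophilic end of the dipole. It reasoned that the two cyano groups would pull the empty orbital of the alkyne down, so that the orbital gap should be narrow and the climb should be easy. The forecaster thought the linear cyano groups would get in the way very little on approach. For the reaction energy, the forecaster argued that two sigma bonds would replace two weaker pi bonds, and that the cyano groups should stay conjugated with the new ring double bond, so that heat should be released freely.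

Now to the numbers, with the convention stated once: energies are given in electronic energy at ωB97M-V/def2-TZVP//B3LYP-D3(BJ)/def2-SVP in the gas phase, unless something else is named, and a barrier is counted from the separated molecules. The saddle point, a ring of five reacting atoms, has a barrier in electronic energy above the separated molecules at ωB97M-V/def2-TZVP//B3LYP-D3(BJ)/def2-SVP in the gas phase that comes to 7.1 kcal/mol. The blind forecast of 7.0 kcal/mol for the barrier in electronic energy above the separated molecules at ωB97M-V/def2-TZVP//B3LYP-D3(BJ)/def2-SVP in the gas phase came out 0.1 kcal/mol too low, which counts as a hit. Across the whole step the calculation finds a -53.3 kcal/mol reaction energy in electronic energy between the separate, relaxed molecules of the two sides at ωB97M-V/def2-TZVP//B3LYP-D3(BJ)/def2-SVP in the gas phase. On that quantity, the blind forecast of -50.0 kcal/mol for the reaction energy in electronic energy between the separate, relaxed molecules of the two sides at ωB97M-V/def2-TZVP//B3LYP-D3(BJ)/def2-SVP in the gas phase came out 3.3 kcal/mol too high.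

The same saddle point can be quoted in other kinds of energy. With the zero-point energy included, going from electronic energy to electronic energy with zero-point energy at B3LYP-D3(BJ)/def2-SVP in the gas phase moves the barrier, counted from the separated molecules, by 0.7 kcal/mol, which counts as about the same. As for the enthalpy, going from electronic energy to enthalpy at B3LYP-D3(BJ)/def2-SVP in the gas phase moves the barrier, counted from the separated molecules, by 0.3 kcal/mol, which counts as about the same. For the free energy, going from electronic energy to free energy (harmonic, 1 atm) at B3LYP-D3(BJ)/def2-SVP in the gas phase raises the barrier, counted from the separated molecules, by 11.4 kcal/mol. The treatment of low modes after Grimme gives each vibration an entropy between that of a harmonic oscillator and that of a free rotor, closer to the rotor the softer the vibration is, while zero-point energy and enthalpy stay harmonic. With it, going from electronic energy to free energy (low modes after Grimme, 1 atm) at B3LYP-D3(BJ)/def2-SVP in the gas phase raises the barrier, counted from the separated molecules, by 12.5 kcal/mol.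

Next, other levels on unchanged geometries: keeping the structures of the saddle point and of the minima on both sides as B3LYP-D3(BJ)/def2-SVP gave them, the barrier in electronic energy above the separated molecules in the gas phase is 5.4 kcal/mol at B3LYP-D3(BJ)/def2-SVP, 3.7 kcal/mol at B3LYP-D3(BJ)/6-31G(d), 6.6 kcal/mol at B3LYP-D3(BJ)/def2-TZVP, 7.2 kcal/mol at M06-2X/6-311+G(d,p) and 7.1 kcal/mol at ωB97M-V/def2-TZVP. Taken one by one, set against B3LYP-D3(BJ)/def2-SVP, B3LYP-D3(BJ)/6-31G(d)//B3LYP-D3(BJ)/def2-SVP lowers the barrier, counted from the separated molecules, by 1.7 kcal/mol, both in electronic energy in the gas phase. Then set against B3LYP-D3(BJ)/def2-SVP, B3LYP-D3(BJ)/def2-TZVP//B3LYP-D3(BJ)/def2-SVP raises the barrier, counted from the separated molecules, by 1.2 kcal/mol, both in electronic energy in the gas phase. With another functional, set against B3LYP-D3(BJ)/def2-SVP, M06-2X/6-311+G(d,p)//B3LYP-D3(BJ)/def2-SVP raises the barrier, counted from the separated molecules, by 1.8 kcal/mol, both in electronic energy in the gas phase.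

Finally, with the Grimme treatment and the standard state changed as well, this cycloaddition has a barrier in free energy (low modes after Grimme, 1 M) above the separated molecules at ωB97M-V/def2-TZVP//B3LYP-D3(BJ)/def2-SVP in the gas phase that comes to 17.7 kcal/mol.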